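The diene `Br[C:3]([CH:2]=[CH2:1])=[CH2:9]` carries its bromine on C3, an inner carbon bonded directly to the terminal methylene C9. The other terminal methylene, C1, is bonded to C2, the inner carbon that bears a hydrogen. The aldehyde `CC(=O)OC[CH:7]=[O:6]` has the acetoxymethyl group on its carbonyl carbon C7, and O6 is the carbonyl oxygen. So the bromine-bearing carbon touches one reacting end of the diene, C9, and is separated from the other, C1, by C2.

How can the two molecules join? The carbonyl has two ends and the diene has two termini, and that allows two pairings. In the meta pairing C7 bonds to C9 and O6 bonds to C1: `Br[C:3]([CH:2]=[CH2:1])=[CH2:9].CC(=O)OC[CH:7]=[O:6]>>CC(=O)OC[C@H:7]1[CH2:9][C:3](Br)=[CH:2][CH2:1][O:6]1`. In the para pairing C7 bonds to C1 and O6 bonds to C9: `Br[C:3]([CH:2]=[CH2:1])=[CH2:9].CC(=O)OC[CH:7]=[O:6]>>CC(=O)OC[C@H:7]1[CH2:1][CH:2]=[C:3](Br)[CH2:9][O:6]1`. Each pairing closes a ring of six atoms, five carbons and one oxygen. In both, C7-O6 drops to a single bond, C2-C3 rises to a double bond, and C1-C2 and C3-C9 drop to single bonds. The endo meta product `CC(=O)OC[C@H:7]1[CH2:9][C:3](Br)=[CH:2][CH2:1][O:6]1` has the ring oxygen on C1, and the endo para product `CC(=O)OC[C@H:7]1[CH2:1][CH:2]=[C:3](Br)[CH2:9][O:6]1` has it on C9. Each pairing can run endo or exo, which makes four paths from the same two molecules.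

What should the bromine do to this fork? The forecaster thought that bromine on C3 would act as a mild donor while pulling inductively. The forecaster assumed that such a diene should place the new bond at C7 opposite the bromine-bearing carbon in the ring, which is probably mistaken, as a donor on C3 makes C9 the more nucleophilic end and the usual partner for C7. In the forecaster's view, a ring oxygen nearer the halogenated carbon should also be better on electrostatic grounds. The meta paths would put the electrophilic C7 onto C9 next to the withdrawing bromine, and that should cost energy on the forecaster's probably mistaken picture of the diene. The forecaster judged that both meta transition states would lie above both para ones. The forecaster argued that the ester oxygen atoms in the endo arrangement could find weak attractive contacts over the diene. The forecaster expected that endo would lie slightly below exo in each pairing.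

Unless something else is named, an energy here is an electronic energy at ωB97M-V/def2-TZVP on geometries from B3LYP-D3(BJ)/def2-SVP in the gas phase and a barrier is counted from the separated molecules. The blind forecast that the barriers would rise in the order the endo para path, the exo para path, the endo meta path and the exo meta path does not hold: in rising order of the barrier in electronic energy above the separated molecules at ωB97M-V/def2-TZVP//B3LYP-D3(BJ)/def2-SVP in the gas phase: the endo meta path, 22.9 kcal/mol; the exo meta path, 24.6 kcal/mol, and the endo para path, 24.7 kcal/mol, about the same; the exo para path, 26.1 kcal/mol.

How far have the bonds come at each transition state? Bond orders are Wiberg bond orders in the IAO basis, at B3LYP-D3(BJ)/def2-SVP. The transition state is central in all four paths.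

Take the meta pairing, where C9-C7 and C1-O6 are the new bonds. The endo meta saddle point shows lengths of 2.04 Å for C9-C7 and 2.05 Å for C1-O6 at the transition state of the endo meta path, along with a synchronicity of 0.85 at the transition state of the endo meta path. On that path, the two forming bonds have made 41% of their change in bond order on average at the transition state of the endo meta path. The exo meta saddle point shows lengths of 2.08 Å for C9-C7 and 2.05 Å for C1-O6 at the transition state of the exo meta path, along with a synchronicity of 0.86 at the transition state of the exo meta path. On that path, the two forming bonds have made 40% of their change in bond order on average at the transition state of the exo meta path.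

The para pairing has C1-C7 and C9-O6 as its new bonds. The endo para saddle point shows lengths of 2.04 Å for C1-C7 and 2.02 Å for C9-O6 at the transition state of the endo para path, along with a synchronicity of 0.90 at the transition state of the endo para path. On that path, the two forming bonds have made 42% of their change in bond order on average at the transition state of the endo para path. The exo para saddle point shows lengths of 2.05 Å for C1-C7 and 2.02 Å for C9-O6 at the transition state of the exo para path, along with a synchronicity of 0.88 at the transition state of the exo para path. On that path, the two forming bonds have made 43% of their change in bond order on average at the transition state of the exo para path.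

What separates the paths in energy? Within the meta pairing, the endo meta path is favoured over the exo meta path, of the paths computed, and the barrier in electronic energy above the separated molecules at ωB97M-V/def2-TZVP//B3LYP-D3(BJ)/def2-SVP in the gas phase of the exo meta path lies 1.7 kcal/mol above that of the endo meta path. Between the two endo paths, the barrier in electronic energy above the separated molecules at ωB97M-V/def2-TZVP//B3LYP-D3(BJ)/def2-SVP in the gas phase of the endo para path lies 1.8 kcal/mol above that of the endo meta path. Across all four paths the calculation gives a range of 3.2 kcal/mol between the lowest and the highest value of the barrier in electronic energy above the separated molecules at ωB97M-V/def2-TZVP//B3LYP-D3(BJ)/def2-SVP in the gas phase in the series.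

And the products? The endo meta ring comes with a reaction energy on the endo meta path of -29.3 kcal/mol in electronic energy between the separate, relaxed molecules of the two sides at ωB97M-V/def2-TZVP//B3LYP-D3(BJ)/def2-SVP in the gas phase. The exo meta ring comes with a reaction energy on the exo meta path of -29.3 kcal/mol in electronic energy between the separate, relaxed molecules of the two sides at ωB97M-V/def2-TZVP//B3LYP-D3(BJ)/def2-SVP in the gas phase. Next comes a reaction energy on the endo para path of -30.0 kcal/mol in electronic energy between the separate, relaxed molecules of the two sides at ωB97M-V/def2-TZVP//B3LYP-D3(BJ)/def2-SVP in the gas phase. Then comes a reaction energy on the exo para path of -28.9 kcal/mol in electronic energy between the separate, relaxed molecules of the two sides at ωB97M-V/def2-TZVP//B3LYP-D3(BJ)/def2-SVP in the gas phase.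

A second set of barriers comes from the geometry calculations themselves. The endo meta path has a 17.0 kcal/mol barrier in electronic energy above the separated molecules at B3LYP-D3(BJ)/def2-SVP in the gas phase on the endo meta path. The exo meta path shows an 18.5 kcal/mol barrier in electronic energy above the separated molecules at B3LYP-D3(BJ)/def2-SVP in the gas phase on the exo meta path. The endo para path comes to an 18.9 kcal/mol barrier in electronic energy above the separated molecules at B3LYP-D3(BJ)/def2-SVP in the gas phase on the endo para path. The exo para path has a 19.0 kcal/mol barrier in electronic energy above the separated molecules at B3LYP-D3(BJ)/def2-SVP in the gas phase on the exo para path.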